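Which bonds have to be made and broken in `O=[C:8]=[CH2:3].CO[C:2](OC)=[CH2:1]>>CO[C:2]1(OC)[C:8](=O)[CH2:3][CH2:1]1`?

The step drawn here, read from left to right, is a [2+2] cycloaddition of a ketene with an alkene to a cyclobutanone.

Two bonds have to be made: C3-C1 forms and C8-C2 forms. No pair of atoms comes apart in the drawing. Instead, C3-C8 drops to a single bond and C2-C1 drops to a single bond. On the left stands ketene itself: C8 carries the oxygen through a double bond and is double-bonded to C3, a methylene end with two hydrogens. Its partner is an alkene with two methoxy groups on C2; the other alkene carbon, C1, is also a methylene end with two hydrogens. On the right stands one molecule, built on a four-membered ring of C2, C8, C3 and C1. In that ring, C8 is a carbonyl carbon with its oxygen double-bonded, and C2 bears both methoxy groups and no hydrogen. C3 and C1 are ring methylene groups.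

By reaction energy is meant the difference between the separate, relaxed molecules of the two sides; one set of geometries, optimised at B3LYP-D3(BJ)/def2-SVP, serves both levels; the energies are electronic, in the gas phase. This step's reaction energy is -16.1 kcal/mol at B3LYP/def2-SVP and -21.4 kcal/mol at B3LYP-D3(BJ)/def2-SVP: a shift of -5.3 kcal/mol. Within the class, over 85 counted steps, the shift has a median of -6.2 kcal/mol, eight of ten from -7.5 kcal/mol to -5.0 kcal/mol; among those counted, this step lies inside that span. As to a further step of the class, its reaction energy at B3LYP/def2-SVP less 6.2 kcal/mol stands for the one at B3LYP-D3(BJ)/def2-SVP, allowing 1.3 kcal/mol (how far that span reaches from its median); such a margin covers the move from one level to the other and says nothing of the error left at the second. For this step the rule yields -16.1 kcal/mol less 6.2 kcal/mol, that is -22.3 kcal/mol; at B3LYP-D3(BJ)/def2-SVP the calculation gives -21.4 kcal/mol; the two values lie 0.9 kcal/mol apart, inside the margin.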